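Which bonds does the step `[Cl:5][C:2][Cl:4].CN(C)C(=O)[C:8]#[CH:1]>>CN(C)C(=O)[C:8]1=[CH:1][C@:2]1([Cl:5])[Cl:4]` change, and what barrier does the calculation give for it?

As drawn, from left to right, this step is an addition of a singlet carbene to an alkyne (a cyclopropene forms).

Two bonds have to be made, C2-C1 and C2-C8, and no bond has to be broken. C1-C8 is drawn as a triple bond on the left and as a double bond on the right. C2-Cl4 and Cl5-C2 are drawn as single bonds on both sides.

The carbene is dichlorocarbene: C2 is bonded to Cl4 and Cl5 and to no other atom. The alkyne is a terminal one. C1 is its terminal carbon and bears one hydrogen atom, while C8 bears the carbonyl carbon of a dimethylamide group. The two alkyne carbons thus carry different substituents, so the two new bonds from C2 end at carbons of different kinds: C2-C1 at the carbon with the hydrogen atom, C2-C8 at the carbon with the amide group. The carbonyl group, the nitrogen and its two methyl groups carry no labels, and none of their bonds is among those that change.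

The product is a cyclopropene. C1, C2 and C8 now form a three-membered ring, and the double bond between C1 and C8 lies inside it. C2 now has four single bonds, two to the ring carbons and two to chlorine, while C1 keeps its hydrogen atom and C8 its dimethylamide group.

Electronic energies in the gas phase, barriers from the complex of the two partners; both levels on geometries from B3LYP-D3(BJ)/def2-SVP. A complex of the two molecules lies 6.0 kcal/mol below them at B3LYP-D3(BJ)/def2-SVP, and the saddle point 3.9 kcal/mol below them: counted from the separated molecules the barrier would be negative, so the barriers here count from the complex. Keep basis-set superposition in mind: with a double-zeta basis, partners that sit close use each other's basis functions, so the complex and the saddle point both come out a few kcal/mol too low relative to the separated molecules. Between B3LYP-D3(BJ)/def2-SVP and B3LYP-D3(BJ)/def2-TZVP this step's barrier moves by +0.4 kcal/mol: from 2.1 kcal/mol to 2.5 kcal/mol. Over 111 steps of the class, computed alike, that change has a median of +0.6 kcal/mol; its middle eight tenths run from 0.0 kcal/mol to +1.1 kcal/mol: this step lies inside that span. A next step of this class computed alike: its barrier at B3LYP-D3(BJ)/def2-SVP plus the class's median, give or take 0.6 kcal/mol, is what to expect at B3LYP-D3(BJ)/def2-TZVP: it held in eight of ten or more of these steps. This step's own sum, 2.7 kcal/mol, misses its barrier at B3LYP-D3(BJ)/def2-TZVP by 0.2 kcal/mol: within the allowance; taken as it is, the barrier at B3LYP-D3(BJ)/def2-SVP misses that at B3LYP-D3(BJ)/def2-TZVP by 0.4 kcal/mol; this step is itself among the 111 steps counted.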